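`C[SiH:2](C)[CH2:6][C:4](C1CC1)=[O:7]`

Silicon Si2 carries two methyl groups and a hydrogen, and it is bonded to the methylene carbon C6. C6 is joined to the carbonyl carbon C4, which also carries a cyclopropyl ring and the carbonyl oxygen O7. The step as drawn is `C[SiH:2](C)[CH2:6][C:4](C1CC1)=[O:7]>>C[SiH:2](C)[O:7][C:4](C1CC1)=[CH2:6]`.

As drawn, from left to right, this step is a 1,3-shift of a silyl group from carbon to oxygen.

Across the step Si2-O7 forms and Si2-C6 breaks, while C6-C4 rises to a double bond and C4-O7 drops to a single bond.

From the structures the forecaster reasoned that the step should be downhill on balance. It expected a strong silicon-oxygen bond to pay for the lost silicon-carbon bond. It also expected the swap of a carbon-oxygen double bond for a carbon-carbon double bond to take some of that gain back. The forecaster thought the cyclopropyl ring should add a little by conjugation with the new double bond. The forecaster reasoned that the climb should cost energy because silicon must expand its coordination while the carbonyl pi bond is partly broken. It expected the small groups on silicon to ease this somewhat. The forecaster judged the ketone oxygen a good nucleophile toward silicon.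

How high does the climb go? Throughout, the level is ωB97M-V/def2-TZVP//B3LYP-D3(BJ)/def2-SVP in the gas phase and the energies are given in electronic energy, unless something else is named; a barrier is counted from the reactant at its lowest located minimum. For this saddle point the calculation gives a barrier of 29.7 kcal/mol in electronic energy above the reactant at its lowest located minimum at ωB97M-V/def2-TZVP//B3LYP-D3(BJ)/def2-SVP in the gas phase. The blind forecast of 32.0 kcal/mol for the barrier in electronic energy above the reactant at its lowest located minimum at ωB97M-V/def2-TZVP//B3LYP-D3(BJ)/def2-SVP in the gas phase came out 2.3 kcal/mol too high.

The same saddle point can be quoted in other kinds of energy. With zero-point energy the figure is a barrier of 28.9 kcal/mol in electronic energy with zero-point energy above the reactant at its lowest located minimum at ωB97M-V/def2-TZVP//B3LYP-D3(BJ)/def2-SVP in the gas phase.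

The enthalpy of activation is the heat that a mole of reactant must take up to reach the saddle point at constant pressure, vibrational energy and the work term included. Here the calculation has a barrier of 28.4 kcal/mol in enthalpy above the reactant at its lowest located minimum at ωB97M-V/def2-TZVP//B3LYP-D3(BJ)/def2-SVP in the gas phase. Going from electronic energy to enthalpy at B3LYP-D3(BJ)/def2-SVP in the gas phase lowers the barrier, counted from the reactant at its lowest located minimum, by 1.3 kcal/mol.

Next in line comes a barrier of 30.3 kcal/mol in free energy (harmonic, 1 atm) above the reactant at its lowest located minimum at ωB97M-V/def2-TZVP//B3LYP-D3(BJ)/def2-SVP in the gas phase. The change of standard state brings a barrier of 30.3 kcal/mol in free energy (harmonic, 1 M) above the reactant at its lowest located minimum at ωB97M-V/def2-TZVP//B3LYP-D3(BJ)/def2-SVP in the gas phase. A separate treatment of the soft vibrations yields a barrier of 29.7 kcal/mol in free energy (low modes after Grimme, 1 atm) above the reactant at its lowest located minimum at ωB97M-V/def2-TZVP//B3LYP-D3(BJ)/def2-SVP in the gas phase. With the standard state changed as well, the figure is a barrier of 29.7 kcal/mol in free energy (low modes after Grimme, 1 M) above the reactant at its lowest located minimum at ωB97M-V/def2-TZVP//B3LYP-D3(BJ)/def2-SVP in the gas phase. Going from electronic energy to free energy (low modes after Grimme, 1 atm) at B3LYP-D3(BJ)/def2-SVP in the gas phase moves the barrier, counted from the reactant at its lowest located minimum, by 0.0 kcal/mol, which counts as about the same.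

The count can also begin somewhere else: the minimum where the path itself starts is a starting point of its own. From there the climb comes out as a barrier of 29.2 kcal/mol in electronic energy above the minimum at the reactant end of the path at ωB97M-V/def2-TZVP//B3LYP-D3(BJ)/def2-SVP in the gas phase.

The step ends with a reaction energy of -7.1 kcal/mol in electronic energy between the minima at the two ends of the path at ωB97M-V/def2-TZVP//B3LYP-D3(BJ)/def2-SVP in the gas phase. Another figure is a reaction energy of -5.7 kcal/mol in electronic energy between the minima at the two ends of the path at B3LYP-D3(BJ)/def2-SVP in the gas phase. The last figure is a reaction energy of -6.6 kcal/mol in electronic energy between the separate, relaxed molecules of the two sides at ωB97M-V/def2-TZVP//B3LYP-D3(BJ)/def2-SVP in the gas phase. The blind forecast of -18.0 kcal/mol for the reaction energy in electronic energy between the separate, relaxed molecules of the two sides at ωB97M-V/def2-TZVP//B3LYP-D3(BJ)/def2-SVP in the gas phase came out 11.4 kcal/mol too low.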